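The question is how the four paths open to the diene `Br[c:4]1[cH:2][cH:6]o[cH:9]1` and the dienophile `CO/[CH:7]=[CH:5]/C=O` differ at their transition states, and what barrier each of them has.

The ring in which the bonds change holds six atoms: C2, C4, C6 and C9 of the diene with C5 and C7 of the dienophile. C6 and C9 are the ends of the diene, each bonded to the ring oxygen, and C4 carries the bromine. C5 and C7 are the two carbons of the dienophile's double bond: C5 carries the formyl group, C7 the methoxy group.

Two bonds form on every path, and the fork lies in which end meets which carbon. In the para pairing, written for the exo path as `Br[c:4]1[cH:2][cH:6]o[cH:9]1.CO/[CH:7]=[CH:5]/C=O>>CO[C@@H:7]1[C@H:9]2O[C@H:6]([CH:2]=[C:4]2Br)[C@H:5]1C=O`, C6-C5 and C9-C7 form. In the meta pairing, written for the exo path as `Br[c:4]1[cH:2][cH:6]o[cH:9]1.CO/[CH:7]=[CH:5]/C=O>>CO[C@H:7]1[C@@H:6]2O[C@@H:9]([C:4](Br)=[CH:2]2)[C@@H:5]1C=O`, C6-C7 and C9-C5 form. Each pairing then has two forms, named by the formyl group: in endo it points towards the diene's two inner carbons, in exo away from them. That gives four paths: exo para, exo meta, endo meta and endo para. On each of them C2-C4 rises to a double bond, C6-C2 and C4-C9 drop to single bonds, and C5-C7 drops to a single bond.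

The bond orders are of Wiberg's kind, in the IAO basis, at B3LYP-D3(BJ)/def2-SVP. What barrier comes with each pairing, in endo and in exo? How far have the two new bonds come at each transition state, and which of the two has come further?

Take the exo para path. C6-C5 has made 37% of its change in bond order at the transition state of the exo para path, and C9-C7 has made 57% of its change in bond order. On average the two forming bonds stand at 47% of their change in bond order. For the energies, unless something else is named, barriers are counted from the separated molecules and given in electronic energy, in the gas phase, at ωB97M-V/def2-TZVP//B3LYP-D3(BJ)/def2-SVP. The calculation gives a barrier of 25.2 kcal/mol in electronic energy above the separated molecules at ωB97M-V/def2-TZVP//B3LYP-D3(BJ)/def2-SVP in the gas phase on the exo para path.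

Changing the pairing leads to the exo meta path, with C6-C7 and C9-C5 as the new bonds. C6-C7 has made 60% of its change in bond order at the transition state of the exo meta path, and C9-C5 has made 37% of its change in bond order. On average the two forming bonds stand at 49% of their change in bond order. The path has a barrier of 26.7 kcal/mol in electronic energy above the separated molecules at ωB97M-V/def2-TZVP//B3LYP-D3(BJ)/def2-SVP in the gas phase on the exo meta path.

Keeping the meta pairing and turning to endo gives the third path. C6-C7 has made 68% of its change in bond order at the transition state of the endo meta path, and C9-C5 has made 34% of its change in bond order. On average the two forming bonds stand at 51% of their change in bond order. Its transition state shows a barrier of 26.6 kcal/mol in electronic energy above the separated molecules at ωB97M-V/def2-TZVP//B3LYP-D3(BJ)/def2-SVP in the gas phase on the endo meta path.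

The endo para path completes the set, with C6-C5 and C9-C7 as the new bonds. C6-C5 has made 33% of its change in bond order at the transition state of the endo para path, and C9-C7 has made 68% of its change in bond order. On average the two forming bonds stand at 51% of their change in bond order. Here the path comes to a barrier of 25.8 kcal/mol in electronic energy above the separated molecules at ωB97M-V/def2-TZVP//B3LYP-D3(BJ)/def2-SVP in the gas phase on the endo para path.

Now set the paths side by side, beginning with the two para forms. The barrier in electronic energy above the separated molecules at ωB97M-V/def2-TZVP//B3LYP-D3(BJ)/def2-SVP in the gas phase of the exo para path and that of the endo para path lie 0.6 kcal/mol apart, which counts as about the same, and the exo para path and the endo para path lie too close to name a winner. Across the series the calculation finds a range of 1.5 kcal/mol between the lowest and the highest value of the barrier in electronic energy above the separated molecules at ωB97M-V/def2-TZVP//B3LYP-D3(BJ)/def2-SVP in the gas phase in the series. Within exo, the barrier in electronic energy above the separated molecules at ωB97M-V/def2-TZVP//B3LYP-D3(BJ)/def2-SVP in the gas phase on the exo para path, 25.2 kcal/mol, is lower than that on the exo meta path, 26.7 kcal/mol. Within endo, the barrier in electronic energy above the separated molecules at ωB97M-V/def2-TZVP//B3LYP-D3(BJ)/def2-SVP in the gas phase on the endo para path, 25.8 kcal/mol, and that on the endo meta path, 26.6 kcal/mol, are about the same. For the two meta forms, the barrier in electronic energy above the separated molecules at ωB97M-V/def2-TZVP//B3LYP-D3(BJ)/def2-SVP in the gas phase on the endo meta path, 26.6 kcal/mol, and that on the exo meta path, 26.7 kcal/mol, are about the same.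

Which new bond has come further on each path? For the para pairing, at the transition state of the exo para path, C9-C7 is further along than C6-C5, and at the transition state of the endo para path, C9-C7 is further along than C6-C5. For the meta pairing, at the transition state of the exo meta path, C6-C7 is further along than C9-C5, and at the transition state of the endo meta path, C6-C7 is further along than C9-C5.

How evenly do the two new bonds grow? In rising order of the synchronicity at the transition state: the endo para path, 0.66, and the endo meta path, 0.67, about the same; the exo meta path, 0.77, and the exo para path, 0.80, about the same.

And where along the path do the transition states stand? The transition state is central in all four paths.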